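The drawn reaction, `CC(=O)/[CH:2]=[N+:5](/C)[O-:4].C1[CH:8]=[CH:1]1>>CC(=O)[C@H:2]1[N:5](C)[O:4][C@@H:1]2C[C@H:8]12`, has an acetyl group and one hydrogen on C2, a methyl group on N5, and no substituent on O4. As drawn, from left to right, this step is a 1,3-dipolar cycloaddition of a nitrone to an alkene. In the nitrone `CC(=O)/[CH:2]=[N+:5](/C)[O-:4]`, C2 is joined to N5 by a double bond; N5 carries a positive formal charge and O4, bonded to N5, a negative one. The alkene `C1[CH:8]=[CH:1]1` is cyclopropene: C8 and C1 are the two doubly bonded carbons of a three-membered ring, each bears one hydrogen, and a methylene group links them. The product side holds one neutral molecule, `CC(=O)[C@H:2]1[N:5](C)[O:4][C@@H:1]2C[C@H:8]12`, with no formal charges. Two bonds are new there: C2-C8 forms and O4-C1 forms. No bond between two atoms is lost. C2-N5 drops to a single bond, and C8-C1 drops to a single bond. The new five-membered ring runs through C2, N5, O4, C1 and C8, and it shares C8-C1 with the three-membered ring, giving a fused bicyclic skeleton. In the product, C2, C1 and C8 are stereocentres, each with its configuration fixed by the drawing. Each reaction energy is taken between the separate, relaxed molecules of the two sides; the geometries come from B3LYP-D3(BJ)/def2-SVP and stay the same at both levels; electronic energies in the gas phase are used throughout. From B3LYP-D3(BJ)/def2-SVP to ωB97M-V/def2-TZVP this step's reaction energy goes from -49.4 kcal/mol to -54.5 kcal/mol: the reaction energy shifts by -5.1 kcal/mol. In this class, with 482 steps counted, the same change of level shifts the reaction energy by -3.8 kcal/mol in the median, by -6.0 kcal/mol to -2.4 kcal/mol in eight of ten; among those counted, this step lies inside that span. As to a further step of the class, the class's rule gives that step's reaction energy at ωB97M-V/def2-TZVP as the one at B3LYP-D3(BJ)/def2-SVP less 3.8 kcal/mol, with a margin of 2.2 kcal/mol, that span's farthest reach from its median; what the margin covers is the shift's spread among the counted steps, not the error of either level. For this step the rule yields -49.4 kcal/mol less 3.8 kcal/mol, that is -53.2 kcal/mol; at ωB97M-V/def2-TZVP the calculation gives -54.5 kcal/mol; the difference, 1.3 kcal/mol, is inside the margin.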